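Bonds to make and break, read off the labels of `N#Cc1cc[c:3](-[c:4]2[n:5][o:9][c:8](=O)[o:6]2)cc1>>N#Cc1cc[c:3]([N:5]=[C:4]=[O:6])cc1.O=[C:8]=[O:9]`: C3-N5 forms, and C3-C4, N5-O9 and C8-O6 break.

The step drawn here, read from left to right, is a loss of carbon dioxide from a dioxazolone to an isocyanate (the Lossen type).

The left side is a single molecule: a benzene ring with a cyano group on one carbon and, on the carbon para to it, a five-membered heterocycle. That heterocycle holds one nitrogen, two oxygens and two carbons, and one of its carbons carries an exocyclic carbonyl oxygen. In labels, C3 is the benzene carbon bonded to C4. C4 is the ring carbon bonded to N5 and O6, N5 is bonded to O9, and O9 and O6 both sit on C8, the carbonyl carbon.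

The right side has two molecules. One is the isocyanate, with the cyanophenyl group on N5 and a chain of two double bonds running through N5, C4 and O6. The other is carbon dioxide, made up of C8, O9 and the carbonyl oxygen. C3 passes from C4 to N5, which puts the ring on nitrogen. C4-O6 rises to a double bond in the isocyanate, and O9-C8 rises to a double bond in carbon dioxide.

The energies are electronic, in the gas phase; both levels are run on one set of geometries, from B3LYP-D3(BJ)/def2-SVP; each reaction energy is taken between the separate, relaxed molecules of the two sides. The reaction energy of this step is -46.3 kcal/mol at B3LYP/def2-SVP, -42.8 kcal/mol at B3LYP-D3(BJ)/def2-SVP: a shift of +3.5 kcal/mol. For this class (256 counted steps), the shift has a median of +3.5 kcal/mol, eight of ten from +3.2 kcal/mol to +4.2 kcal/mol; among those counted, this step lies inside that span. On a further step of the class, the reaction energy at B3LYP-D3(BJ)/def2-SVP is estimated as the one at B3LYP/def2-SVP plus 3.5 kcal/mol, allowing 0.7 kcal/mol (how far the span above reaches from its median); the margin is on the shift between the two levels alone, not on how accurate either level is. On this step -46.3 kcal/mol plus 3.5 kcal/mol gives -42.8 kcal/mol, which is the value computed at B3LYP-D3(BJ)/def2-SVP to the tenth.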